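On seeing the structures, the forecaster thought of a shift of the acyl group over three carbons of an allene. The forecaster reasoned that the migrating carbon would have to bridge the two ends of an allylic fragment. It reasoned that the carbonyl group could ease this bridging only in part. The transition state was expected to look like an acyl fragment hovering over the three carbons, with both partial bonds stretched. The forecaster concluded that the barrier should be high. The forecaster judged that the product should lie below the reactant, and it thought that this would pull the transition state somewhat toward the reactant side. The forecaster argued that the stretching of both bonds would nevertheless leave the two partial bonds close to each other in length, and it expected the breaking bond to be the shorter one. The forecaster concluded that the transition state should be central.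

What can be read off the drawn structures is the following. The reactant is `C=[C:6]=[CH:7][CH:9](C)[C:8](C)=O` and the product is `C=[C:6]([C:8](C)=O)/[CH:7]=[CH:9]\C`. In the reactant the carbonyl carbon C8 is bonded to C9, which also bears a methyl group and is bonded to C7. In the product C8 is bonded to C6. Between the two pictures C8-C6 forms and C8-C9 breaks. C7-C9 rises to a double bond, and C6-C7 drops to a single bond. The four reacting atoms C6, C7, C9 and C8 make up a ring of four at the transition state.

The geometry comes next. For the two bonds to the migrating carbon the calculation gives 2.08 Å for C8-C6 and 2.13 Å for C8-C9 at the transition state. A note on definitions is needed here: the bond orders are of Wiberg's kind, in the IAO basis and the charges are IAO charges, at B3LYP-D3(BJ)/def2-SVP on the data set's geometries. The acyl carbon is described by C8-C6 with a bond order of 0.34 at the transition state and C8-C9 with a bond order of 0.35. Within the three-carbon fragment the calculation gives C7-C9 with a bond order of 1.26 and C6-C7 with a bond order of 1.30. On how far each of the bonds to C8 has changed: C8-C6 stands at 35% of its change in bond order, and C8-C9 stands at 64% of its change in bond order. For the pair as a whole, on average the two forming and breaking bonds stand at 49% of their change in bond order. The charges that the calculation gives are 0.39 e on C8, -0.20 e on C9 and -0.08 e on C6.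

The question of height remains, and it needs a convention: the level is B3LYP-D3/TZVP in the gas phase and the energies are given in electronic energy, unless something else is named; a barrier is counted from the reactant as the data set optimised it on its own. The RGD1 data set gives the energies, at B3LYP-D3/TZVP; ours, on the set's geometries, are the bond orders and charges, at B3LYP-D3(BJ)/def2-SVP; the set assigned the saddle point to this reaction with a trained classifier, and it reports no path followed from it at a DFT level. For the shift of the acyl group the calculation gives a barrier in electronic energy at B3LYP-D3/TZVP in the gas phase (above the reactant as the data set optimised it on its own) that comes to 64.5 kcal/mol. The balance between the two sides is a reaction energy in electronic energy at B3LYP-D3/TZVP in the gas phase (between the molecules of the two sides, each as the data set optimised it on its own) that comes to -10.0 kcal/mol. For the way back the calculation gives a reverse barrier in electronic energy at B3LYP-D3/TZVP in the gas phase (above the product as the data set optimised it on its own) that comes to 74.5 kcal/mol.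

The verdicts can now be taken item by item. On the height of the step: the blind forecast of 44.0 kcal/mol for the barrier in electronic energy at B3LYP-D3/TZVP in the gas phase (above the reactant as the data set optimised it on its own) lies 20.5 kcal/mol under the calculated value. On the forming bond: the blind forecast of 2.25 Å for C8-C6 at the transition state is 0.17 Å longer than the calculated value. On the breaking bond: the forecast of 2.15 Å for C8-C9 is 0.02 Å longer than the calculated value and counts as a hit. On the position of the saddle point: the blind forecast that the transition state would be central holds: the saddle point is central.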